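`C/[N+:3]([CH2-:7])=[CH:6]\c1ccc(F)cc1.C[C:2]#[C:1]Br`

Student: Can you walk me along the path of this reaction, from the two partners to the ring?

Tutor: Gladly. The bonds to be made are C6-C1 and C7-C2, in the reaction as drawn: `C/[N+:3]([CH2-:7])=[CH:6]\c1ccc(F)cc1.C[C:2]#[C:1]Br>>C[N:3]1[CH2:7][C:2](C)=[C:1](Br)[C@H:6]1c1ccc(F)cc1`. The drawing shows no bond broken outright. C6-N3 drops to a single bond, and C1-C2 drops from a triple bond to a double bond.

The step drawn here, read from left to right, is a 1,3-dipolar cycloaddition of an azomethine ylide to an alkyne.

Let us read the left side of the drawing patiently. N3 carries a methyl group and a formal positive charge. It is joined by a double bond to C6, which bears a hydrogen and the fluorophenyl ring, with the fluorine opposite the point of attachment. N3 is also joined by a single bond to C7, a methylene end with a formal negative charge. In the other partner, C1 bears the bromine, C2 bears a methyl group, and a triple bond joins the two.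

Now the right side. The ring of the drawn product has five atoms: N3, C7, C2, C1 and C6. C6 pairs with C1, the carbon that bears bromine, and C7 pairs with C2, the carbon that bears methyl. The formal charges are gone from the drawing, and C6 has become a stereocentre.

Energies need a convention: unless the sentence names something else, read every energy as electronic energy at B3LYP-D3(BJ)/def2-SVP in the gas phase and every barrier as measured from the complex of the two partners. For the bonds, bond orders are Wiberg bond orders in the IAO basis.

Where does the transition state lie? The transition state is reached at 22% of the stretch of the path in which the bonds change. Judged by how far the bond changes have come at the transition state, 15% on average (under 40% early, over 60% late), the transition state is early; the per cent of the stretch says where it lies on the way, which is another measure.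

Now watch the atoms C6, C1, C7 and C2: 22% of the way along the stretch of the path in which the bonds change, the electronic energy at B3LYP-D3(BJ)/def2-SVP in the gas phase lies 4.3 kcal/mol above the complex of the two partners; C6-C1 measures 2.61 Å (bond order 0.14), C7-C2 measures 2.58 Å (0.16).

How high is the barrier? The calculation arrives at a barrier that comes to 4.3 kcal/mol above the complex of the two partners, in electronic energy at B3LYP-D3(BJ)/def2-SVP in the gas phase. Next to it stands a barrier that comes to 4.4 kcal/mol above the complex of the two partners, in electronic energy at ωB97M-V/def2-TZVP//B3LYP-D3(BJ)/def2-SVP in the gas phase.

Look again at the atoms C6, C1, C7 and C2: 76% of the way along the stretch of the path in which the bonds change, the electronic energy at B3LYP-D3(BJ)/def2-SVP in the gas phase lies 36.8 kcal/mol below the complex of the two partners; C6-C1 measures 1.89 Å (bond order 0.77), C7-C2 measures 1.80 Å (0.82).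

At 76% of that stretch the path is not yet at its end: the energy there lies 45.3 kcal/mol above the minimum at the product end of the path. The step has a reaction energy that comes to -82.1 kcal/mol between the minima at the two ends of the path, in electronic energy at B3LYP-D3(BJ)/def2-SVP in the gas phase.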